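How high is the barrier when `[CH2:2]=[NH+:9][CH2-:5].CC(C)[C:8](C)=[CH2:7]>>CC(C)[C@@:8]1(C)[CH2:5][NH:9][CH2:2][CH2:7]1` runs, and what does the transition state look like?

Seeing only these structures, the forecaster thought that the molecule on the left would be very reactive, while the alkene would be a poor acceptor because it would carry no activating group. Before we follow that thought any further, let us read the drawing with care. As drawn, from left to right, this step is a 1,3-dipolar cycloaddition of an azomethine ylide to an alkene. Partner A is `[CH2:2]=[NH+:9][CH2-:5]`, which bears C2, C5 and N9, and partner B is `[CH2:7]=[C:8](C)C(C)C`, which bears C7 and C8. Partner A has N9 in the middle, with C2 on one side and C5 on the other. As drawn, C2 is double-bonded to N9, N9 bears a formal plus charge and C5 bears a formal minus charge. In partner B, C7 is a plain methylene end, double-bonded to C8, and C8 bears a methyl group and an isopropyl group. The drawing joins C2 to C7 and C5 to C8. These two new bonds close a ring of five atoms with N9 among them, and C8 becomes a quaternary carbon.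

Now back to the forecaster, and to the height of the barrier. The forecaster reasoned that the barrier would owe much to the freedom lost when two molecules become one. It expected that cost to come on top of the electronic barrier.

Next come the distances at the transition state. The forecaster reasoned that C7 would be easy to reach as the open end of the alkene. It expected C8 to be harder to reach because it would be turning into a quaternary centre with two alkyl groups. The forecaster judged that the isopropyl group would stand in the way of C5. C2-C7 should therefore be the shorter of the two distances, and C5-C8 should stay clearly longer.

One question remains: how much of the product should the transition state already show? The forecaster reasoned that a reactive dipole meeting a weakly perturbed alkene would give a structure close to the separated reactants. It concluded that C8 would show little pyramidalization and that the transition state would be early.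

With those thoughts on the table, let us turn to the calculation and take one item at a time. Energies need a convention: the level is ωB97M-V/def2-TZVP//B3LYP-D3(BJ)/def2-SVP in the gas phase, the energies are given in free energy (harmonic, 1 M) and a barrier is counted from the separated molecules, unless something else is named. For this pair of molecules the calculation arrives at a barrier that comes to 16.2 kcal/mol in free energy (harmonic, 1 M) above the separated molecules at ωB97M-V/def2-TZVP//B3LYP-D3(BJ)/def2-SVP in the gas phase. The blind forecast of 22.0 kcal/mol for the barrier in free energy (harmonic, 1 M) above the separated molecules at ωB97M-V/def2-TZVP//B3LYP-D3(BJ)/def2-SVP in the gas phase turned out 5.8 kcal/mol too high.

What does reaching the saddle point ask of each molecule? The electronic distortion energy of partner A at B3LYP-D3(BJ)/def2-SVP in the gas phase, 5.9 kcal/mol, is smaller than that of partner B, 7.1 kcal/mol. Against those two costs stands an electronic interaction energy of -11.5 kcal/mol between the two distorted partners at the transition state at B3LYP-D3(BJ)/def2-SVP in the gas phase. The two sides of the reaction are separated by a -53.1 kcal/mol reaction energy in free energy (harmonic, 1 M) between the separate, relaxed molecules of the two sides at ωB97M-V/def2-TZVP//B3LYP-D3(BJ)/def2-SVP in the gas phase.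

Now let us look at the geometry of the saddle point itself. It carries a single imaginary frequency of 294i cm-1. Of the stretching of the two forming bonds in the imaginary mode, C2-C7 makes up 52%. Each new bond has a pair of distances for us to set side by side. For the bond from C2 the calculation has a C2-C7 distance of 1.56 Å at the product end of the path and a C2-C7 distance of 2.47 Å at the transition state. The forecast of 2.22 Å for C2-C7 turned out 0.25 Å too short. The bond from C5 comes with a C5-C8 distance of 1.56 Å at the product end of the path and a C5-C8 distance of 2.52 Å at the transition state. The forecast of 2.48 Å for C5-C8 turned out 0.04 Å too short, which counts as a hit.

To follow the electrons we need one further convention: the bond orders are of Wiberg's kind, in the IAO basis and the charges are IAO charges, at B3LYP-D3(BJ)/def2-SVP. Let us watch the charge between the molecules. Partner A has given up 0.11 e of charge at the transition state, and partner B has taken up 0.11 e of charge at the transition state. Atom by atom, the ends of partner A appear like this: C2 has -0.38 e on C2 at the reactant end of the path and -0.29 e on C2 at the transition state. Its other end, C5, has -0.37 e on C5 at the reactant end of the path and -0.31 e on C5 at the transition state. On partner B, C7 has -0.32 e on C7 at the reactant end of the path and -0.33 e on C7 at the transition state. Its neighbour C8 has 0.04 e on C8 at the reactant end of the path and 0.00 e on C8 at the transition state.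

That leaves the bonds themselves, old and new. The bond order of C2-C7 at the transition state, 0.26, and that of C5-C8, 0.23, are about the same. In the frame of partner A we meet a bond order of 1.35 for C2-N9 at the transition state beside a bond order of 1.34 for N9-C5. Partner B contributes a bond order of 1.66 for C7-C8. Along the path the bonds change in one stage. How far have the two new bonds come? C2-C7 has covered 26% of the way to its product bond order at the transition state, and C5-C8 has covered 24% of the way to its product bond order. On average the two forming bonds stand at 25% of their change in bond order. At the transition state, C2-C7 and C5-C8 are about equally far along. The blind forecast that the transition state would be early holds: the transition state is early.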